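Exam question: describe the step `C[C:6](C)([C:9]#[CH:3])[O:2][S@@:5](=O)Cc1ccccc1>>C[C:6](C)=[C:9]=[CH:3][S:5](=O)(Cc1ccccc1)=[O:2]` along its path from the reactant end to the product end.

On the left stands `[CH:3]#[C:9][C:6](C)(C)[O:2][S@@:5](=O)Cc1ccccc1`. C6 is a carbon with four neighbours: two methyl groups, the alkyne carbon C9 and the oxygen O2. C9 is triply bonded to C3, the terminal alkyne carbon, which bears one hydrogen. O2 links C6 to S5, and S5 carries a further oxygen, drawn with a double bond, and a benzyl group through its methylene carbon.

On the right stands `C[C:6](C)=[C:9]=[CH:3][S:5](=O)(=[O:2])Cc1ccccc1`. Here S5 is bonded to C3 and carries both oxygens, each drawn with a double bond, along with the same benzyl group. C6 keeps its two methyl groups and has lost O2, and C6, C9 and C3 make up an allene. C3 keeps its hydrogen.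

As drawn, C3-S5 forms and C6-O2 breaks. C9-C6 is single on the left and double on the right, C3-C9 is triple on the left and double on the right, and O2-S5 is single on the left and double on the right. The atoms C3, C9, C6, O2 and S5 are linked in a chain, and its two ends, C3 and S5, are the atoms of the new bond.

The step drawn here, read from left to right, is a [2,3] rearrangement of a propargyl sulfinate to an allenyl sulfone.

For the energies, the setting, unless another is named: electronic energy, B3LYP-D3(BJ)/def2-SVP, the gas phase, with a barrier measured from the minimum at the reactant end of the path. For the bonds, the charges are IAO charges and the bond orders are of Wiberg's kind, in the IAO basis.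

Where on the path does the transition state lie? The transition state lies at 37% of the stretch of the path in which the bonds change. Look at C3-S5 and C6-O2 there: 37% into the stretch of the path in which the bonds change, the electronic energy at B3LYP-D3(BJ)/def2-SVP in the gas phase stands at 29.2 kcal/mol above the minimum at the reactant end of the path; C3-S5 is 2.44 Å long (bond order 0.24), C6-O2 is 1.96 Å long (0.40). This step has a barrier of 29.2 kcal/mol at B3LYP-D3(BJ)/def2-SVP in the gas phase, in electronic energy, above the minimum at the reactant end of the path. Beside it stands a barrier of 30.8 kcal/mol at ωB97M-V/def2-TZVP//B3LYP-D3(BJ)/def2-SVP in the gas phase, in electronic energy, above the minimum at the reactant end of the path.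

Do C3-S5 and C6-O2 change together or one after the other? Along the path C6-O2 changes before C3-S5. C6-O2 has made half of its change by 33% of the stretch of the path in which the bonds change, and C3-S5 has made half of its change by 53% of that stretch. Along the path the bonds change in one stage.

How far have the two bonds come at the transition state? The two forming and breaking bonds have made 44% of their change in bond order at the transition state, on average: by that measure (under 40% early, over 60% late) it is central; where it lies on the way, in per cent of the stretch, is another measure.

Turn again to C3-S5 and C6-O2: 98% into the stretch of the path in which the bonds change, the electronic energy at B3LYP-D3(BJ)/def2-SVP in the gas phase stands at 9.4 kcal/mol above the minimum at the reactant end of the path; C3-S5 is 1.88 Å long (bond order 0.70), C6-O2 is 2.45 Å long (0.04). From the point at 98% of that stretch the energy has 13.0 kcal/mol yet to fall to the minimum at the product end of the path. The step has a reaction energy of -3.6 kcal/mol at B3LYP-D3(BJ)/def2-SVP in the gas phase, in electronic energy, between the minima at the two ends of the path. The def2-SVP basis is too small for the bonds of oxidised sulfur. On the same geometries the more reliable ωB97M-V/def2-TZVP gives this step a reaction energy of -14.4 kcal/mol.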